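Bonds to make in `C[C:7](C)=[C:2]=O.CC(C)C=[C:8]=[O:4]>>CC(C)/C=[C:8]1/[C:7](C)(C)[C:2](=O)[O:4]1`: C7-C8 and C2-O4. No bond breaks outright. C7-C2 drops to a single bond, and C8-O4 drops to a single bond.

Reading the drawing again, for later me: C7 carries the two methyl groups and is double-bonded to C2, which has its own oxygen. C8 is the middle carbon of the other molecule, double-bonded to O4 and to the carbon with the isopropyl group. On the right-hand side, C7, C2, O4 and C8 make a four-membered ring, C2 has a carbonyl oxygen outside the ring, and C8 keeps its double bond to the carbon with the isopropyl group.

As drawn, from left to right, this step is a [2+2] cycloaddition of two ketenes to a 4-alkylidene beta-lactone (the diketene type).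

The saddle point and the minima on both sides were optimised at B3LYP-D3(BJ)/def2-SVP in the gas phase. Every other level in these notes is a single point on those structures. So the open questions are plain ones. How high is the saddle point at the geometry's own level? What does each other level give for the barrier and the reaction energy? How far does each barrier sit from the first one?

Energies are given in electronic energy at B3LYP-D3(BJ)/def2-SVP in the gas phase, unless something else is named, and a barrier is counted from the separated molecules. Getting the two ketenes to the saddle point takes a barrier in electronic energy above the separated molecules at B3LYP-D3(BJ)/def2-SVP in the gas phase that comes to 15.5 kcal/mol. For the whole step, from left to right, the calculation has a reaction energy in electronic energy between the separate, relaxed molecules of the two sides at B3LYP-D3(BJ)/def2-SVP in the gas phase that comes to -33.3 kcal/mol.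

Now the single points, starting with B3LYP/6-31G(d). The saddle point on this pass carries a barrier in electronic energy above the separated molecules at B3LYP/6-31G(d)//B3LYP-D3(BJ)/def2-SVP in the gas phase that comes to 20.9 kcal/mol. The step from left to right comes with a reaction energy in electronic energy between the separate, relaxed molecules of the two sides at B3LYP/6-31G(d)//B3LYP-D3(BJ)/def2-SVP in the gas phase that comes to -29.6 kcal/mol. In electronic energy in the gas phase, the change from B3LYP-D3(BJ)/def2-SVP to B3LYP/6-31G(d)//B3LYP-D3(BJ)/def2-SVP raises the barrier, counted from the separated molecules, by 5.4 kcal/mol.

Next on the page is M06-2X/6-31G(d), on the same structures. The saddle point now carries a barrier in electronic energy above the separated molecules at M06-2X/6-31G(d)//B3LYP-D3(BJ)/def2-SVP in the gas phase that comes to 16.0 kcal/mol. The step from left to right comes with a reaction energy in electronic energy between the separate, relaxed molecules of the two sides at M06-2X/6-31G(d)//B3LYP-D3(BJ)/def2-SVP in the gas phase that comes to -38.1 kcal/mol. In electronic energy in the gas phase, the change from B3LYP-D3(BJ)/def2-SVP to M06-2X/6-31G(d)//B3LYP-D3(BJ)/def2-SVP moves the barrier, counted from the separated molecules, by 0.5 kcal/mol, which counts as about the same.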